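Student: How high is the barrier when the hydroxyl group in `C=[C:6]=[C:1](C)[C:3](N)(O)[OH:8]` shifts over to the allene, and what does the saddle point look like?

Tutor: Let me begin with a forecaster who saw only the drawn structures. The forecaster pictured the step as a shift of a hydroxyl group over an allene unit, with the oxygen bridging two carbons in a small ring. It reasoned that such a shift should be electronically demanding. The forecaster argued that two features would ease it. The forecaster thought that the amino group and the remaining hydroxyl group would feed electron density to C3 as its bond to the oxygen lengthened, so that this bond should loosen with positive character on carbon and hydroxide-like character on oxygen. The forecaster also reasoned that the allene would be a high-energy acceptor, and that the product should profit from conjugation of its two double bonds with the donor groups. The forecaster concluded that the barrier would come out below what a pure hydrocarbon shift should demand. The forecaster assumed a product more stable than the reactant and expected a central transition state. It reasoned that both carbon-oxygen distances should be stretched and close to each other, and that the breaking one would be a little the shorter because the donors on C3 should make loosening easy.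

Now read the structures yourself. The labelled reaction is `C=[C:6]=[C:1](C)[C:3](N)(O)[OH:8]>>C=[C:6]([OH:8])/[C:1](C)=[C:3](/N)O`. In the reactant, C3 carries the amino group and two hydroxyl groups, one of them O8, and is bonded to C1. C1 carries a methyl group and is doubly bonded to C6, the middle carbon of the allene. In the product, O8 sits on C6. So C3-O8 breaks and C6-O8 forms. C3-C1 rises to a double bond, and C6-C1 drops to a single bond. The reacting atoms C3, C1, C6 and O8 form a ring of four atoms at the transition state.

What does that ring look like? The calculation gives C3-O8 at 1.97 Å and C6-O8 at 1.87 Å at the transition state. The forecaster's guess that the breaking bond would be the shorter of the two does not hold. A word on the bookkeeping of electrons: the charges are IAO charges and the bond orders are of Wiberg's kind, in the IAO basis, at B3LYP-D3(BJ)/def2-SVP on the data set's geometries. For the two carbon-oxygen contacts the calculation gives a bond order of 0.38 for C3-O8 at the transition state and a bond order of 0.44 for C6-O8. For the carbon frame it gives a bond order of 1.04 for C3-C1 and a bond order of 1.58 for C6-C1. On how far each has come: C3-O8 has made 62% of its change in bond order, and C6-O8 has made 42% of its change in bond order. As a mean: on average the two forming and breaking bonds stand at 52% of their change in bond order. The charges in the ring show C3 with a charge of 0.48 e, C6 with a charge of 0.17 e and O8 with a charge of -0.63 e.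

Then the energies, with their convention: energies are given in electronic energy at B3LYP-D3/TZVP in the gas phase, unless something else is named, and a barrier is counted from the reactant as the data set optimised it on its own. The RGD1 data set reports no path followed from this saddle point at a DFT level; it assigned the saddle point to this reaction with a trained classifier; the energies, at B3LYP-D3/TZVP, are the set's own, and the bond orders and charges are ours, at B3LYP-D3(BJ)/def2-SVP on the set's geometries. The data set lists this step in the opposite direction: the side told here as the reactant is the one that it lists as the product, and the barrier told here is counted from the data set's own energies of the saddle point and of that side. For the shift of the hydroxyl group the calculation gives a barrier of 47.7 kcal/mol in electronic energy at B3LYP-D3/TZVP in the gas phase (above the reactant as the data set optimised it on its own). Between the two sides it gives a reaction energy in electronic energy at B3LYP-D3/TZVP in the gas phase (between the molecules of the two sides, each as the data set optimised it on its own) that comes to -9.5 kcal/mol. For the way back it gives a reverse barrier of 57.3 kcal/mol in electronic energy at B3LYP-D3/TZVP in the gas phase (above the product as the data set optimised it on its own).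

Now the verdicts, item by item. On the barrier: the blind forecast of 31.0 kcal/mol for the barrier in electronic energy at B3LYP-D3/TZVP in the gas phase (above the reactant as the data set optimised it on its own) was 16.7 kcal/mol too low. On the position of the saddle point: the blind forecast that the transition state would be central holds: this is a central transition state. On the breaking bond: the blind forecast of 2.00 Å for C3-O8 at the transition state was 0.03 Å too long, which counts as a hit. On the forming bond: the forecast of 2.10 Å for C6-O8 was 0.23 Å too long.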